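Hydrogen atoms and one para-fluorophenyl group are all that sit on the reacting atoms of `[CH:9]#[N+:4][NH-:5].Fc1ccc([C:8]#[CH:1])cc1>>Fc1ccc(-[c:8]2[nH:5][n:4][cH:9][cH:1]2)cc1`. The step drawn here, read from left to right, is a 1,3-dipolar cycloaddition of a nitrile imine to an alkyne. The nitrile imine `[CH:9]#[N+:4][NH-:5]` is a chain of three heavy atoms: C9, N4 and N5. C9 carries one hydrogen and is joined by a triple bond to N4, which bears the formal positive charge and has no substituent. N5, bound to N4 by a single bond, carries one hydrogen and the formal negative charge. The alkyne `Fc1ccc([C:8]#[CH:1])cc1` is a terminal one: C1 carries a hydrogen, and C8, at the other end of the triple bond, carries the benzene ring, whose fluorine stands para to C8. Each end of the dipole meets one end of the alkyne. C9 attaches to C1, which joins the two hydrogen-bearing carbons, and the C9-C1 bond forms. N5 attaches to C8, the carbon that bears the para-fluorophenyl group, and the N5-C8 bond forms. No bond breaks outright. C9-N4 and C1-C8, both triple bonds as drawn on the left, remain as bonds of the new ring, and N4 and N5 stay bonded to each other. The product `Fc1ccc(-[c:8]2[nH:5][n:4][cH:9][cH:1]2)cc1` holds a new five-membered ring, a pyrazole, closed by those two bonds: N5 keeps its hydrogen and now bears C8, C1 and C9 each keep a hydrogen, and the formal charges are gone. Both barriers are electronic energies in the gas phase, counted from the separated molecules, on geometries from B3LYP-D3(BJ)/def2-SVP. Between M06-2X/def2-TZVP and ωB97M-V/def2-TZVP this step's barrier moves by -1.2 kcal/mol: from 10.1 kcal/mol to 8.9 kcal/mol. Over 103 steps of the class, computed alike, that change has a median of -1.5 kcal/mol; its middle eight tenths run from -2.1 kcal/mol to -1.1 kcal/mol: this step lies inside that span. Add the class's median to a barrier at M06-2X/def2-TZVP: in eight of ten or more of these steps the sum lay within 0.6 kcal/mol of the barrier at ωB97M-V/def2-TZVP; on a next step of the class allow for as much. Tried on this step: 8.6 kcal/mol expected, 8.9 kcal/mol found at ωB97M-V/def2-TZVP: off by 0.3 kcal/mol, inside the allowance.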